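Which bonds have to be made and broken on the way across `Fc1cs[c:9]([N:3]=[N+:1]=[N-:6])[n:7]1>>Fc1cs[c:9]2[n:3][n:1][n:6][n:7]12`? The step drawn here, read from left to right, is an azide-tetrazole ring closure. The reactant `[N-:6]=[N+:1]=[N:3][c:9]1[n:7]c(F)cs1` is a thiazole ring with an azide group on C9, the ring carbon that lies between the sulfur and N7. The azide chain runs from C9 through N3 and N1 to N6, with a formal plus charge on N1 and a formal minus charge on N6. The ring nitrogen N7 has the fluorine-bearing ring carbon as its other neighbour. The new bond is N7-N6, which closes the end of the chain onto the ring, and no bond is drawn as broken. C9-N3 gains double-bond character, and C9-N7 drops to a single bond. The product `Fc1cs[c:9]2[n:3][n:1][n:6][n:7]12` carries no formal charges as drawn: its tetrazole ring, four nitrogens and C9, shares C9-N7 with the sulfur-containing ring. The level is B3LYP-D3(BJ)/def2-SVP throughout, and the kind of energy is electronic; every barrier is taken from the reactant at its lowest located minimum; a solvent model enters by single points alone, on the geometries optimised in the gas phase. From the gas phase to a conductor-like polarizable continuum model of acetonitrile this step's barrier goes from 27.5 kcal/mol to 26.8 kcal/mol: a change of -0.7 kcal/mol. Taking the 414 counted steps of the class together, this change of medium moves the barrier by -1.2 kcal/mol in the median; -1.8 kcal/mol to -0.5 kcal/mol covers eight of ten steps; this step is one of the counted; it lies within that span. For a further step that belongs to this class, the barrier in the gas phase less 1.2 kcal/mol serves as the estimate of the one in the conductor-like model of acetonitrile, in most cases within 0.7 kcal/mol, the span's greatest distance from the median; the margin tells how well the one medium's barrier can stand in for the other's, nothing on the continuum model's accuracy; more than half of the median shift is margin here (0.7 kcal/mol of 1.2 kcal/mol): the direction carries to a further step, the size much less so. For the step at hand, 27.5 kcal/mol less 1.2 kcal/mol gives 26.3 kcal/mol; the barrier computed in the conductor-like model of acetonitrile is 26.8 kcal/mol, a distance of 0.5 kcal/mol, inside the margin; without the 1.2 kcal/mol of the rule the gap is 0.7 kcal/mol.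

How often such an estimate holds was counted on some computed cases of the class; for further cases it may hold less often.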